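The bonds that have to be made and broken are named by the atom labels of the reaction as drawn: `C/[C:2](C1OCCO1)=[S+:7]\[O-:5].C[CH:9]=[CH2:3]>>C[C@:2]1(C2OCCO2)[S:7][O:5][CH2:3][C@H:9]1C`. Two bonds form, C2-C9 and O5-C3. C2-S7 drops to a single bond, and C9-C3 drops to a single bond. As drawn, from left to right, this step is a 1,3-dipolar cycloaddition of a sulfine (a thiocarbonyl oxide) to an alkene. The sulfine `C/[C:2](=[S+:7]\[O-:5])C1OCCO1` holds the three atoms of the dipole in a row: C2, joined by a double bond to S7, and O5 on S7. S7 bears a formal positive charge and O5 a formal negative charge. Besides S7, C2 carries a methyl group and a five-membered ring with two oxygen atoms. The alkene `[CH2:3]=[CH:9]C` offers two carbon atoms: C9 bears a methyl group and C3 is the methylene end. The new bonds join C2 to C9 and O5 to C3. In the drawn product `C[C@@H:9]1[CH2:3][O:5][S:7][C@:2]1(C)C1OCCO1`, C2, S7, O5, C3 and C9 make up a five-membered ring, and the formal charges on S7 and O5 are gone. C2 keeps its methyl group and its ring with two oxygen atoms, and C9 keeps its methyl group. The transition state examined here is endo, with the methyl group on the alkene as the reference group, and in it the reacting atoms form a ring of five atoms.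

By bond order is meant the Wiberg bond order in the IAO basis, by charge the IAO charge. The level is B3LYP-D3(BJ)/def2-SVP in the gas phase and the energies are given in electronic energy, unless something else is named; a barrier is counted from the complex of the two partners. Where does the transition state lie on the stretch in which the bonds change? The transition state comes at 47% of the stretch of the path in which the bonds change, and judged by how far the bond changes have come, the transition state is early. What separates C2 from C9 and O5 from C3 at that point? At 47% of the stretch of the path in which the bonds change the electronic energy at B3LYP-D3(BJ)/def2-SVP in the gas phase is 20.4 kcal/mol above the complex of the two partners, with C2-C9 at 2.21 Å (bond order 0.39), O5-C3 at 2.17 Å (0.34). How high is the barrier? The calculation finds a 20.4 kcal/mol barrier in electronic energy above the complex of the two partners at B3LYP-D3(BJ)/def2-SVP in the gas phase, beside a 29.0 kcal/mol barrier in electronic energy above the complex of the two partners at ωB97M-V/def2-TZVP//B3LYP-D3(BJ)/def2-SVP in the gas phase. The path has a single stage.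

The atoms to look at next are again C2 with C9 and O5 with C3. At 97% of the stretch of the path in which the bonds change the electronic energy at B3LYP-D3(BJ)/def2-SVP in the gas phase is 17.8 kcal/mol below the complex of the two partners, with C2-C9 at 1.69 Å (bond order 0.92), O5-C3 at 1.60 Å (0.89). At 97% of that stretch the path is not yet at its end: the energy there lies 17.9 kcal/mol above the minimum at the product end of the path. The calculation gives a reaction energy of -35.7 kcal/mol in electronic energy between the minima at the two ends of the path at B3LYP-D3(BJ)/def2-SVP in the gas phase. A basis as small as def2-SVP describes oxidised sulfur poorly. This step's reaction energy is better taken from ωB97M-V/def2-TZVP, which on the same geometries gives -29.9 kcal/mol.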